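The forecaster thought of a formal cycloaddition on seeing these two structures. I read the structures myself before anything else. Partner A is `O=[C:3]=[CH:7]Cl`, which bears C3 and C7, and partner B is `CCC[CH:4]=[O:1]`, which bears O1 and C4. In partner A, C3 carries the terminal oxygen and a double bond to C7. C7 carries the chlorine. In partner B, C4 carries the propyl chain and a double bond to O1. Two bonds form: C3-O1 and C7-C4. C7-C3 drops to a single bond. C4-O1 drops to a single bond. I draw the product and count its ring: four atoms, one of them oxygen.

The forecaster reasoned that C3 should be strongly electrophilic with its two cumulated double bonds. It reasoned that the chlorine on C7 would draw electron density and leave C3 poorer still. The forecaster judged O1 to be the best nucleophile present. The forecaster expected C3-O1 to be well along at the transition state, and it expected C7-C4 to be still long. It guessed a length for each of these bonds on that ground. The forecaster concluded that one bond largely made and one only beginning would average out to a transition state midway between complex and product. The forecaster assumed that both partners would have to distort out of planarity, and that the chlorine should help. It judged the height of the barrier from those two points.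

Now the calculation, one item at a time. I go to the saddle point and start with the carbon-carbon bond. The optimised structure has a C7-C4 distance of 2.45 Å at the transition state. The forecast of 2.25 Å for C7-C4 was 0.20 Å too short. Next comes the carbon-oxygen bond. There the calculation finds a C3-O1 distance of 1.67 Å. The forecast of 1.90 Å for C3-O1 was 0.23 Å too long. For scale, I set beside them the ring of the product, with a C7-C4 distance of 1.54 Å at the product end of the path and a C3-O1 distance of 1.36 Å.

Lengths alone leave me short of a measure. By bond order is meant the Wiberg bond order in the IAO basis, by charge the IAO charge, at B3LYP-D3(BJ)/def2-SVP. The forming bonds come with C7-C4 with a bond order of 0.26 at the transition state and C3-O1 with a bond order of 0.54. The two drawn double bonds show C7-C3 with a bond order of 1.36 and C4-O1 with a bond order of 1.44. C7-C4 has made 26% of its change in bond order, and C3-O1 has made 49% of its change in bond order. On average the two forming bonds stand at 38% of their change in bond order. The blind forecast that the transition state would be central does not hold: the saddle point is early.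

Where does the charge go? Partner A has taken up 0.13 e of charge at the transition state, and partner B has given up 0.13 e of charge at the transition state. I check the orbitals that face each other. The gap from the HOMO of partner A to the LUMO of partner B at B3LYP-D3(BJ)/def2-SVP, 5.8 eV, is larger than the gap from the HOMO of partner B to the LUMO of partner A at B3LYP-D3(BJ)/def2-SVP, 4.8 eV.

Now the cost of getting there. What follows is electronic energy with zero-point energy at B3LYP-D3(BJ)/def2-TZVP on geometries from B3LYP-D3(BJ)/def2-SVP in the gas phase wherever nothing else is named, with each barrier counted from the complex of the two partners. The first price is 21.3 kcal/mol of electronic energy to distort partner A into its transition-state shape at B3LYP-D3(BJ)/def2-SVP in the gas phase. The second is 6.3 kcal/mol of electronic energy to distort partner B into its transition-state shape at B3LYP-D3(BJ)/def2-SVP in the gas phase. Against those two stands an electronic interaction energy of -14.7 kcal/mol between the two distorted partners at the transition state at B3LYP-D3(BJ)/def2-SVP in the gas phase. The 21.3 kcal/mol of electronic energy to distort partner A, the 6.3 kcal/mol of electronic energy to distort partner B and the electronic interaction energy of -14.7 kcal/mol between them add up to the barrier of 12.9 kcal/mol in electronic energy above the separated molecules at B3LYP-D3(BJ)/def2-SVP in the gas phase.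

One height remains, and I commit to it. The calculation gives a barrier in electronic energy with zero-point energy above the complex of the two partners at B3LYP-D3(BJ)/def2-TZVP//B3LYP-D3(BJ)/def2-SVP in the gas phase that comes to 20.8 kcal/mol. The blind forecast of 28.0 kcal/mol for the barrier in electronic energy with zero-point energy above the complex of the two partners at B3LYP-D3(BJ)/def2-TZVP//B3LYP-D3(BJ)/def2-SVP in the gas phase was 7.2 kcal/mol too high.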